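`N[c:9]1[n:2][cH:5][cH:8][cH:4][n:7]1`

Question: what does an amino group in place of hydrogen on C9 do to the barrier for closing a pyrimidine ring across N7 and C5?

Start with the structures as drawn. The amino member is `N[c:9]1[n:2][cH:5][cH:8][cH:4][n:7]1` and the hydrogen member is `[n:7]1[cH:9][n:2][cH:5][cH:8][cH:4]1`. In both, C9 stands between the two ring nitrogens N2 and N7. The varied group therefore sits next to N7, one end of the new bond, and two bonds away from C5, the other end. The step itself reads `N[c:9]1[n:2][cH:5][cH:8][cH:4][n:7]1>>N[C:9]1=[N:2][C@H:5]2[N:7]1[CH:4]=[CH:8]2` for the amino member and `[n:7]1[cH:9][n:2][cH:5][cH:8][cH:4]1>>[N:7]12[CH:9]=[N:2][C@@H:5]1[CH:8]=[CH:4]2` for the hydrogen member. C5-N7 forms across the six-membered ring, and the product holds two fused four-membered rings. The reacting atoms at the transition state make up a ring of four.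

What would one expect from these drawings alone? The forecaster reasoned that the amino lone pair feeds into the unit made of N7, C9 and N2. It thought that this unit would pass through the reaction nearly unchanged. The forecaster argued that such donation should help an isolated imine in a small ring more than the same carbon inside the intact ring of the reactant. The amino group should then stabilise the transition state more than the reactant. The forecaster held that the effect should be small, because the substituted atom is not one of the two that bond. It concluded that the amino member would have the slightly lower barrier.

Now the energies, for which one convention applies: what follows is electronic energy at ωB97M-V/def2-TZVP on geometries from B3LYP-D3(BJ)/def2-SVP in the gas phase wherever nothing else is named, with each barrier counted from the minimum at the reactant end of the path. For the two climbs the calculation gives that the barrier in electronic energy above the minimum at the reactant end of the path at ωB97M-V/def2-TZVP//B3LYP-D3(BJ)/def2-SVP in the gas phase of the amino member and that of the hydrogen member lie 0.8 kcal/mol apart, which counts as about the same. The blind forecast that the amino member would have the lower barrier does not hold: the barrier in electronic energy above the minimum at the reactant end of the path at ωB97M-V/def2-TZVP//B3LYP-D3(BJ)/def2-SVP in the gas phase for the hydrogen member, 99.2 kcal/mol, and that for the amino member, 98.4 kcal/mol, are about the same.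

Next comes each transition state. The new bond is the one to ask about, with N7 next to the varied position. By the calculation, N7-C5 at the transition state of the hydrogen member, 2.02 Å, is shorter than C5-N7 at the transition state of the amino member, 2.07 Å. As for the place along the path, the transition state is early in both members. For the end of the step the calculation gives that the reaction energy in electronic energy between the minima at the two ends of the path at ωB97M-V/def2-TZVP//B3LYP-D3(BJ)/def2-SVP in the gas phase for the hydrogen member, 74.7 kcal/mol, and that for the amino member, 74.2 kcal/mol, are about the same.

The geometry's own level may be consulted as well. There the calculation gives a barrier for the amino member of 104.2 kcal/mol in electronic energy above the minimum at the reactant end of the path at B3LYP-D3(BJ)/def2-SVP in the gas phase. Beside it stands a barrier for the hydrogen member of 104.7 kcal/mol in electronic energy above the minimum at the reactant end of the path at B3LYP-D3(BJ)/def2-SVP in the gas phase.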